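`[CH2:4]=[CH:7]C(=O)N(C)c1cc(-n2c3c(nc2-c2nc(-c4cn(C5CCN(C)CC5)nc4)cnc2N)cccc3)ccc1.C[C:5](C)C`

The bonds at issue are C4-C5 and C4-C7, in the reaction as drawn: `[CH2:4]=[CH:7]C(=O)N(C)c1cc(-n2c3c(nc2-c2nc(-c4cn(C5CCN(C)CC5)nc4)cnc2N)cccc3)ccc1.C[C:5](C)C>>c1cccc2c1nc(-c1c(ncc(-c3cnn(C4CCN(C)CC4)c3)n1)N)n2-c1cc(N(C)C([CH:7][CH2:4][C:5](C)(C)C)=O)ccc1`. C4-C5 is the new bond, and it joins C4, the methylene carbon of the substrate, to C5, the radical carbon of the tert-butyl radical. C4-C7 turns into a single bond. No drawn bond breaks. The drawing shows an addition of a carbon radical to the methylene end of an alkene that bears a carbonyl group.

The surroundings of these atoms can be read off the structures. C4 carries two hydrogens. C7 carries one hydrogen and the carbonyl carbon of an amide, whose nitrogen bears a methyl group and an aryl ring, and the rest of the substrate is attached through that ring. C5 carries three methyl groups. In the product, C5 is bonded to C4 and to those three methyl groups, and the radical centre stands on C7, next to the carbonyl carbon.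

Three things are open from the drawing. How long is C4-C5 in the transition structure? How far has C4-C7 stretched there from the alkene bond of the substrate? What is the barrier, and where does the step end?

For the new bond, the computation finds C4-C5 of length 2.32 Å at the saddle, beside C4-C5 of length 1.55 Å at the end of the path. The three optimised structures give for the alkene bond C4-C7 measuring 1.33 Å in the path's first minimum, C4-C7 measuring 1.35 Å in the transition state and C4-C7 measuring 1.48 Å in the path's last minimum.

The energies remain. For these, barriers start from the partners' complex, as gas-phase free energy (Grimme's treatment of low modes, 298 K, 1 atm). A neural network potential named OrbMol v2 yielded both energies and geometries. In the calculation the step has a barrier of 3.6 kcal/mol. The computed balance of the step is a -21.5 kcal/mol reaction energy, between the two end minima. Only one starting conformer and arrangement of the partners was followed. The potential imitates ωB97M-V in def2-TZVPD.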